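What sits on the reacting atoms of the starting molecule? The reactant, `CCO[C:3](=[O:9])[C@H:8](C)[Si:6](C)(C)C`, is the ethyl ester of propanoic acid with a trimethylsilyl group on the carbon next to the carbonyl group. C3 is the carbonyl carbon: it has a double bond to O9, a single bond to the oxygen of the ethoxy group, and a single bond to C8. C8 is a stereocentre that carries one hydrogen, one methyl group, Si6 and C3. Si6 carries three methyl groups and C8. O9 is bonded to C3 alone. Read along the chain, the four reacting atoms stand in the order Si6, C8, C3, O9.

What does the product look like? The product, `CCO/[C:3]([O:9][Si:6](C)(C)C)=[CH:8]\C`, holds the same atoms, joined differently. C3 still carries the ethoxy group, and it now has a double bond to C8 and a single bond to O9. C8 carries its methyl group and its hydrogen. O9 links C3 to Si6, and the trimethylsilyl group stands on O9. Nothing has left the molecule and nothing has joined it, so reactant and product are isomers.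

The step drawn here, read from left to right, is a 1,3-shift of a silyl group from carbon to oxygen.

Which bonds change? Si6-O9 forms. Si6-C8 breaks. C8-C3 rises to a double bond. C3-O9 drops to a single bond. So one bond forms, one breaks, and two change their order.

What happens to the neighbours of each reacting atom? C3 has three neighbours on both sides of the arrow: O9, C8 and the ethoxy oxygen. Si6 has four on both sides, and three of them are the same methyl carbons; the fourth changes from C8 to O9. C8 goes from four neighbours to three, and O9 goes from one neighbour to two. The ethyl group of the ethoxy group and the methyl group on C8 take no part in any bond change.

That settles the structures. How far have Si6-O9 and Si6-C8 come at the saddle point, and where does that place this step among its like?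

A bond's progress is the share made of its change in Wiberg bond order from end to end of the path; the energies, electronic, in the gas phase, at B3LYP-D3(BJ)/def2-SVP, count from the minimum at the reactant end of the path. The barrier comes to 37.4 kcal/mol, the reaction energy to +5.8 kcal/mol. The saddle point in numbers: Si6-O9 1.95 Å (bond order 0.41) and Si6-C8 2.34 Å (bond order 0.34).

The 56 steps of its class, computed alike, have a median of 54% for how far the two forming and breaking bonds have come at the saddle point, and eight of ten lie between 52% and 55%; here it is 57% on the mean: this step lies over the upper end of that span. Halved at the median of their reaction energies, -7.7 kcal/mol, these steps show a median of 54% at the saddle points of the more downhill half and of 54% in the other half: within a point of each other: in this class the two halves do not part; this step is of the less downhill half. Three classes, computed alike and ordered by their median reaction energies, each with that median and, behind it, the median of how far the bonds have come at its saddle points: 68 steps of the kind a diimide reduction of an alkyne: -89.5 kcal/mol, 15%; this step's own class, 56 steps: -7.7 kcal/mol, 54%; 209 steps of the kind a [1,5]-sigmatropic shift of a silyl group around a cyclopentadiene ring: +1.8 kcal/mol, 51%. Within 2 points of the median of this step's class: there lie eight of ten or more of its steps, and so much a next step of the class has to allow for.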